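A: The structures first: `COB(OC)[C@@H]1C[C@:8]2(C)[N:6]=[CH:3][C@H:9]1[N:4]=[N:2]2>>COB(OC)[C@@H]1C[C:8](C)=[N:6][CH:3]=[CH:9]1.[N:4]#[N:2]`. The forecaster's first thought was that dinitrogen would leave as the most stable small molecule there is, and that the step should be strongly downhill.

B: Which class of step is this?

A: As drawn, from left to right, this step is a retro-Diels-Alder loss of dinitrogen from the bicyclic adduct of an azine and an alkene.

B: What can anyone read off the drawing?

A: C8 and C9 are the bridgeheads of the bicycle. One bridge holds N2 and N4, a second holds N6 and C3, and the third holds a methylene group and the carbon bearing the dimethoxyboryl group. C8-N2 and N4-C9 break, and the two nitrogens leave. A six-membered ring stays behind. In that ring C8-N6 rises to a double bond, C9-C3 rises to a double bond, and C3-N6 drops to a single bond; in the departing pair of nitrogens, N2-N4 rises to a triple bond.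

B: How did the forecaster get from its first thought to a barrier?

A: The forecaster reasoned that so strong a driving force should help the climb. It guessed one definite figure for the barrier.

B: What look did it give the transition state?

A: It expected an early one, since the product side should lie so far below the reactant. It expected the two breaking bonds to be stretched there yet still short of broken.

B: Did it tell the two breaking bonds apart?

A: C8 carries a methyl group; C9 carries a hydrogen. The forecaster reasoned that loosening C8-N2 would put positive character on a tertiary carbon next to an imine nitrogen. It expected an asynchronous geometry with C8-N2 longer than N4-C9. It also guessed a length for each bond.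

B: Now the calculation. What kind of point does it locate?

A: The optimised saddle point has a single imaginary frequency of 505i cm-1, and along the path the bonds change in one stage.

B: Take the bond at C8.

A: There the calculation has C8-N2 at 1.51 Å at the reactant end of the path and C8-N2 at 1.80 Å at the transition state. The forecast of 2.10 Å for C8-N2 turned out 0.30 Å too long.

B: And the bond at C9?

A: The optimised structures give N4-C9 at 1.51 Å at the reactant end of the path and N4-C9 at 1.84 Å at the transition state. The forecast of 1.95 Å for N4-C9 turned out 0.11 Å too long, which counts as a hit. Set side by side, C8-N2 at the transition state, 1.80 Å, is shorter than N4-C9, 1.84 Å.

B: How is the motion over the saddle shared between them?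

A: C8-N2 makes up 45% of the stretching of the two breaking bonds in the imaginary mode, and N4-C9 makes up 55% of the stretching of the two breaking bonds in the imaginary mode.

B: Turn to the bonding.

A: The bond orders are of Wiberg's kind, in the IAO basis and the charges are IAO charges, at B3LYP-D3(BJ)/def2-SVP. The saddle point carries C8-N2 with a bond order of 0.58 at the transition state and N4-C9 with a bond order of 0.57.

B: And the bonds around them?

A: Within the ring the same point has C8-N6 with a bond order of 1.24, C9-C3 with a bond order of 1.24 and C3-N6 with a bond order of 1.59. The departing pair of nitrogens has N2-N4 with a bond order of 2.32.

B: What sort of transition state is this, then?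

A: The two breaking bonds have made 38% of their change in bond order on average. The blind forecast that the transition state would be early holds: this is an early transition state.

B: That leaves the height of the climb.

A: Unless something else is named, barriers are counted from the reactant at its lowest located minimum and given in electronic energy, in the gas phase, at ωB97M-V/def2-TZVP//B3LYP-D3(BJ)/def2-SVP. The climb comes out as a barrier of 11.8 kcal/mol at ωB97M-V/def2-TZVP//B3LYP-D3(BJ)/def2-SVP in the gas phase, in electronic energy, above the reactant at its lowest located minimum. The blind forecast of 18.0 kcal/mol for the barrier in electronic energy above the reactant at its lowest located minimum at ωB97M-V/def2-TZVP//B3LYP-D3(BJ)/def2-SVP in the gas phase turned out 6.2 kcal/mol too high.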